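The problem as it is set: the reactant `C/C(O)=C(/O)C(C)(N)O` gives off methane in a single step, `C/C(O)=C(/O)[C:5](N)([OH:1])[CH3:3]>>C/C(O)=C(/O)[C:5](N)=[O:1].[CH4:3]`. How high is the barrier, and how long are C3-H1, O1-H1 and C5-C3 at the transition state? On the convention: energies are given in electronic energy at B3LYP-D3/TZVP in the gas phase, unless something else is named, and a barrier is counted from the reactant as the data set optimised it on its own. The RGD1 data set reports no path followed from this saddle point at a DFT level; it assigned the saddle point to this reaction with a trained classifier; the energies, at B3LYP-D3/TZVP, are the set's own, and the bond orders and charges are ours, at B3LYP-D3(BJ)/def2-SVP on the set's geometries.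

Begin with the drawn structures. C5 in the reactant carries four groups: the amino group, the hydroxyl group with O1 and H1, the methyl carbon C3, and the carbon of the enediol unit. In the products C5 holds a carbonyl oxygen, the amino group and the enediol carbon, which makes an amide, and C3 is found in methane with H1 attached. So C3-H1 forms, O1-H1 breaks and C5-C3 breaks, while C5-O1 rises to a double bond. The four reacting atoms C5, O1, H1 and C3 have to close into a ring of four atoms at the saddle point.

What would one say about this ring from the structures alone? The forecaster reasoned that handing a hydrogen from oxygen to carbon inside so small a ring should be costly. It reasoned that the lone pair of the amino group would feed the growing carbonyl, so that part of the amide's stabilisation should be felt at the saddle point. The forecaster judged that these two effects would balance at a barrier that is high but eased by the amide. On the hydrogen, the forecaster pictured an early transfer: O1-H1 was expected to be stretched moderately, and C3-H1 was expected to be long, with C5-C3 expected to be much lengthened.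

Now the energies. For the climb the calculation gives a barrier of 61.1 kcal/mol in electronic energy at B3LYP-D3/TZVP in the gas phase (above the reactant as the data set optimised it on its own). On the barrier: the blind forecast of 68.0 kcal/mol for the barrier in electronic energy at B3LYP-D3/TZVP in the gas phase (above the reactant as the data set optimised it on its own) was 6.9 kcal/mol too high. Between the two sides the calculation gives a reaction energy of -19.9 kcal/mol in electronic energy at B3LYP-D3/TZVP in the gas phase (between the molecules of the two sides, each as the data set optimised it on its own). For the way back, methane adding to the amide, it gives an 81.0 kcal/mol reverse barrier in electronic energy at B3LYP-D3/TZVP in the gas phase (above the separate products, each as the data set optimised it on its own).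

Next the geometry of the four-membered ring. The calculation finds lengths of 1.67 Å for C3-H1 and 1.09 Å for O1-H1 and 2.42 Å for C5-C3 at the transition state. On the new bond to carbon: the forecast of 1.46 Å for C3-H1 was 0.21 Å too short. On the bond to oxygen: the forecast of 1.28 Å for O1-H1 was 0.19 Å too long.

How far has each bond changed in this one picture? A word on the terms: by bond order is meant the Wiberg bond order in the IAO basis, by charge the IAO charge, at B3LYP-D3(BJ)/def2-SVP on the data set's geometries. On the carbon-carbon bond and the new bond to hydrogen: C5-C3 has made 76% of its change in bond order at the transition state, and C3-H1 has made 26% of its change in bond order. For the hydroxyl bond, O1-H1 has made 38% of its change in bond order. Comparing the two breaking bonds, at the transition state, C5-C3 is further along than O1-H1, and the bond order of O1-H1 at the transition state, 0.52, is larger than that of C5-C3, 0.23. The charges show where the electrons sit in the ring: the calculation gives C3 with a charge of -0.76 e at the transition state and C5 with a charge of 0.45 e. As for the position of the saddle point between the two sides, this is a central transition state.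

The answer: a barrier of 61.1 kcal/mol in electronic energy at B3LYP-D3/TZVP in the gas phase (above the reactant as the data set optimised it on its own); C3-H1 at 1.67 Å and O1-H1 at 1.09 Å and C5-C3 at 2.42 Å at the transition state.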